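`CC(C)/[CH:4]=[S+:9]/[O-:8].CCO[C:6](C)=[CH2:2]`

Start with the ring of five atoms in which the bonds change at the saddle point: C4, S9 and O8 from one molecule, C2 and C6 from the other. Here is the step as drawn: `CC(C)/[CH:4]=[S+:9]/[O-:8].CCO[C:6](C)=[CH2:2]>>CCO[C@:6]1(C)[O:8][S:9][C@@H:4](C(C)C)[CH2:2]1`. The step drawn here, read from left to right, is a 1,3-dipolar cycloaddition of a sulfine (a thiocarbonyl oxide) to an alkene. This sulfine has two forms, and this step starts from the one with the larger group on carbon across from the oxygen; its barrier and reaction energy count from that form alone.

What are you looking at on the left? The sulfine `CC(C)/[CH:4]=[S+:9]/[O-:8]` has C4 double-bonded to S9, and C4 also bears one hydrogen and an isopropyl group. S9 carries a formal plus charge and is bonded to O8, which carries a formal minus charge. Its partner, the alkene `[CH2:2]=[C:6](C)OCC`, has a methylene end, C2, double-bonded to C6, and C6 also bears a methyl group and an ethoxy group.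

Which bonds change? Two bonds form. C4-C2 joins the sulfine carbon to the methylene end, and O8-C6 joins the oxygen to the carbon with the ethoxy group. C4-S9 drops to a single bond, and C2-C6 drops to a single bond.

And what is new in the product `CCO[C@@:6]1(C)[CH2:2][C@H:4](C(C)C)[S:9][O:8]1`? A ring has closed, the formal charges on S9 and O8 are gone, and C4 and C6 are drawn as defined stereocentres. C6 now bears O8, C2, the methyl group and the ethoxy group.

Both barriers count from the separated molecules, at B3LYP-D3(BJ)/def2-SVP, with geometries and harmonic frequencies of that level, as ideal gases at 298.15 K and 1 atm each; in this class two molecules meet at the saddle point. This step's numbers are for its endo transition state, which lies above the exo one. Endo and exo go by the alkene's methyl group here, and not by its ether group. A Gibbs free energy of activation adds to the electronic barrier the changes in zero-point energy, thermal enthalpy and, times minus the temperature, entropy. The electronic barrier of this step, 5.6 kcal/mol, becomes 19.6 kcal/mol in free energy: the correction amounts to +14.0 kcal/mol. The entropy term alone comes to +13.1 kcal/mol: at the saddle point two molecules move as one unit, and free motion has turned into vibration. 491 steps counted for the class: a median correction of +14.9 kcal/mol, four in five between +14.0 kcal/mol and +15.8 kcal/mol; this step's correction lies at the lower end of that range. For a further step of the class: its electronic barrier plus 14.9 kcal/mol, margin 0.9 kcal/mol: enough in at least four of five counted steps. Tried on this step: 5.6 kcal/mol and 14.9 kcal/mol add up to 20.5 kcal/mol; the calculation gives 19.6 kcal/mol: 0.9 kcal/mol off, inside the margin. Oxidised sulfur needs a larger basis than def2-SVP. On the same geometries the more reliable ωB97M-V/def2-TZVP gives this step an electronic barrier of 16.6 kcal/mol.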